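Question: for the cycloaddition `Cl/[CH:5]=[CH:3]/[CH:7]=[CH2:2].O=C1C=CC(=O)[CH:8]=[C:9]1Cl>>O=C1C=CC(=O)[C@H:8]2[CH2:2][CH:7]=[CH:3][C@H:5](Cl)[C@@:9]12Cl`, how high is the barrier at each of the levels applied to its saddle point, and by how much does each level differ from the one that supplied the geometries?

Answer. Start with the groups on the reacting atoms. In the diene `Cl/[CH:5]=[CH:3]/[CH:7]=[CH2:2]`, C5 carries a chlorine atom, while C2 is an unsubstituted methylene end; C3 and C7 are the two inner carbons. In the second molecule, `O=C1C=CC(=O)[CH:8]=[C:9]1Cl`, the reacting double bond C8-C9 lies in a six-membered ring between two carbonyl groups. C9 bears a chlorine atom and C8 a hydrogen atom, and each of the two is joined to one carbonyl carbon.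

The product `O=C1C=CC(=O)[C@H:8]2[CH2:2][CH:7]=[CH:3][C@H:5](Cl)[C@@:9]12Cl` tells which bonds change. C2-C8 forms and C5-C9 forms, so the chlorinated end of the diene is joined to the chlorinated carbon of the ring. C2-C7, C3-C5 and C8-C9 each drop to a single bond, and C7-C3 rises to a double bond. At the saddle point the reacting atoms form a ring of six atoms, and its shape is exo. The saddle point and the minima on both sides were optimised at B3LYP-D3(BJ)/def2-SVP in the gas phase; each of the remaining levels is a single point on those structures.

What is open: how high is the barrier at the geometry's own level, what does each of the remaining levels give, and which way and how far does each differ from the geometry's own? As a convention, unless something else is named, an energy here is an electronic energy at B3LYP-D3(BJ)/def2-SVP in the gas phase, and a barrier is counted from the separated molecules.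

For the climb from the two reactants to the exo saddle point, the barrier in electronic energy above the separated molecules in the gas phase, always with the saddle point and the minima on both sides as optimised at B3LYP-D3(BJ)/def2-SVP, comes to 10.1 kcal/mol at B3LYP-D3(BJ)/def2-SVP, 23.9 kcal/mol at B3LYP/6-31G(d), 16.5 kcal/mol at M06-2X/def2-TZVP and 19.2 kcal/mol at ωB97X-D/def2-TZVP.

Next come the reaction energies, in the same order of levels. The geometry's own level yields a reaction energy in electronic energy between the separate, relaxed molecules of the two sides at B3LYP-D3(BJ)/def2-SVP in the gas phase that comes to -42.0 kcal/mol. The single points then provide a reaction energy in electronic energy between the separate, relaxed molecules of the two sides at B3LYP/6-31G(d)//B3LYP-D3(BJ)/def2-SVP in the gas phase that comes to -26.7 kcal/mol. After that stands a reaction energy in electronic energy between the separate, relaxed molecules of the two sides at M06-2X/def2-TZVP//B3LYP-D3(BJ)/def2-SVP in the gas phase that comes to -39.3 kcal/mol. The remaining level has a reaction energy in electronic energy between the separate, relaxed molecules of the two sides at ωB97X-D/def2-TZVP//B3LYP-D3(BJ)/def2-SVP in the gas phase that comes to -38.9 kcal/mol.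

Now the shifts of the barrier against the geometry's own level. Going from B3LYP-D3(BJ)/def2-SVP to B3LYP/6-31G(d)//B3LYP-D3(BJ)/def2-SVP, in electronic energy in the gas phase, raises the barrier, counted from the separated molecules, by 13.9 kcal/mol. Going from B3LYP-D3(BJ)/def2-SVP to M06-2X/def2-TZVP//B3LYP-D3(BJ)/def2-SVP, in electronic energy in the gas phase, raises the barrier, counted from the separated molecules, by 6.5 kcal/mol. Going from B3LYP-D3(BJ)/def2-SVP to ωB97X-D/def2-TZVP//B3LYP-D3(BJ)/def2-SVP, in electronic energy in the gas phase, raises the barrier, counted from the separated molecules, by 9.2 kcal/mol.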